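How high is the barrier of this step, and which of its numbers do I quote? Let us go slowly, from the drawing to the numbers. Here is the step: `CC(C)C[N@H+:5](C)[BH3-:4].C[CH:7]=[O:9]>>CC(C)C[N:5](C)[BH2:4].C[CH2:7][OH:9]`. N5 carries a methyl group, an isobutyl group, B4 and H5. B4 carries H4 and two further hydrogens; it bears the formal negative charge, and N5 bears the formal positive one. The carbonyl carbon C7 carries a methyl group and one hydrogen, and O9 is doubly bonded to it.

The step drawn here, read from left to right, is a transfer of two hydrogens from an amine borane to a carbonyl group. H5-O9 and H4-C7 form, H5-N5 and B4-H4 break, and C7-O9 drops to a single bond.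

From these structures one would expect the weak polarized B4-H4 bond to give way to strong bonds at C7 and O9. The forecaster reasoned that the nitrogen lone pair should donate into the empty boron orbital of the product. It reasoned that hydrogenating an aldehyde should be clearly favourable, and that removing hydrogen from the amine borane should cost only moderately. It concluded that the net step should be exothermic. For the climb, the forecaster pictured hydride from B4 attacking a fairly electrophilic C7, and it expected H5 to assist by polarizing the carbonyl group.

Now to the numbers. The setting, unless another is named: electronic energy, ωB97M-V/def2-TZVP//B3LYP-D3(BJ)/def2-SVP, the gas phase, with a barrier measured from the separated molecules. The first answer from the calculation is a barrier of 8.7 kcal/mol at ωB97M-V/def2-TZVP//B3LYP-D3(BJ)/def2-SVP in the gas phase, in electronic energy, above the separated molecules. As to the height of that climb, the blind forecast of 22.0 kcal/mol for the barrier in electronic energy above the separated molecules at ωB97M-V/def2-TZVP//B3LYP-D3(BJ)/def2-SVP in the gas phase proved 13.3 kcal/mol too high.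

Every number from here on describes one and the same saddle point. Zero-point energy comes first, with a barrier of 8.4 kcal/mol at ωB97M-V/def2-TZVP//B3LYP-D3(BJ)/def2-SVP in the gas phase, in electronic energy with zero-point energy, above the separated molecules. Going from electronic energy to electronic energy with zero-point energy at B3LYP-D3(BJ)/def2-SVP in the gas phase moves the barrier, counted from the separated molecules, by 0.3 kcal/mol: the two values count as about the same.

The enthalpy of activation is the heat content of the saddle point minus that of the separated molecules: electronic energy plus zero-point and thermal energy, with the pressure-volume term. For this kind of energy the calculation has a barrier of 7.5 kcal/mol at ωB97M-V/def2-TZVP//B3LYP-D3(BJ)/def2-SVP in the gas phase, in enthalpy, above the separated molecules. Going from electronic energy to enthalpy at B3LYP-D3(BJ)/def2-SVP in the gas phase lowers the barrier, counted from the separated molecules, by 1.2 kcal/mol.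

Free energy is the next kind, and here we meet a barrier of 20.5 kcal/mol at ωB97M-V/def2-TZVP//B3LYP-D3(BJ)/def2-SVP in the gas phase, in free energy (harmonic, 1 atm), above the separated molecules. Going from electronic energy to free energy (harmonic, 1 atm) at B3LYP-D3(BJ)/def2-SVP in the gas phase raises the barrier, counted from the separated molecules, by 11.8 kcal/mol. The treatment of the low modes comes next, with a barrier of 21.2 kcal/mol at ωB97M-V/def2-TZVP//B3LYP-D3(BJ)/def2-SVP in the gas phase, in free energy (low modes after Grimme, 1 atm), above the separated molecules. The standard state is the last thing to vary, and the first entry for it is a barrier of 18.6 kcal/mol at ωB97M-V/def2-TZVP//B3LYP-D3(BJ)/def2-SVP in the gas phase, in free energy (harmonic, 1 M), above the separated molecules. Its partner is a barrier of 19.3 kcal/mol at ωB97M-V/def2-TZVP//B3LYP-D3(BJ)/def2-SVP in the gas phase, in free energy (low modes after Grimme, 1 M), above the separated molecules.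

The step ends with a -14.4 kcal/mol reaction energy at B3LYP-D3(BJ)/def2-SVP in the gas phase, in electronic energy, between the minima at the two ends of the path. The path also carries a -14.6 kcal/mol reaction energy at ωB97M-V/def2-TZVP//B3LYP-D3(BJ)/def2-SVP in the gas phase, in electronic energy, between the minima at the two ends of the path. The step delivers a -19.0 kcal/mol reaction energy at ωB97M-V/def2-TZVP//B3LYP-D3(BJ)/def2-SVP in the gas phase, in electronic energy, between the separate, relaxed molecules of the two sides. The blind forecast of -18.0 kcal/mol for the reaction energy in electronic energy between the separate, relaxed molecules of the two sides at ωB97M-V/def2-TZVP//B3LYP-D3(BJ)/def2-SVP in the gas phase proved 1.0 kcal/mol too high, which counts as a hit.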